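`CO[c:7]1o[cH:6][cH:3][cH:4]1.C1CC1[CH:9]=[O:2]`

The forecaster thought at once of a cycloaddition in which a furan ring supplies four atoms and a carbonyl group supplies two. It reasoned that the ring would give up a stabilisation of its own on the way to the bicyclic product. The forecaster judged the aldehyde to be a weak partner when nothing activates it, and it expected the climb to be harder than for an open-chain diene. The methoxy group on C7 was thought to push electron density toward C6, so the forecaster expected the contact of C6 with the carbonyl carbon C9 to be the more developed one. The forecaster argued that the same group would steady positive charge at C7, so that the link from C7 to O2 could stay long while the carbon-carbon contact tightened. The cyclopropyl group on C9 was thought to temper the carbonyl carbon a little, and the forecaster expected this to add something to the climb. With one bond far along and the other scarcely started, the forecaster concluded that the saddle point should sit midway along the path.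

The drawn structures fix the frame of the case. To name the two molecules: partner A is `CO[c:7]1[cH:4][cH:3][cH:6]o1`, which bears C3, C4, C6 and C7, and partner B is `[O:2]=[CH:9]C1CC1`, which bears O2 and C9. The whole step is `CO[c:7]1o[cH:6][cH:3][cH:4]1.C1CC1[CH:9]=[O:2]>>CO[C@:7]12O[C@H:6]([CH:3]=[CH:4]1)[C@@H:9](C1CC1)[O:2]2`. As drawn, C6-C9 forms and C7-O2 forms, and the product `CO[C@@:7]12[CH:4]=[CH:3][C@@H:6](O1)[C@@H:9](C1CC1)[O:2]2` carries an oxygen bridge between C6 and C7. In the same step C3-C4 rises to a double bond, while C6-C3 drops to a single bond, C4-C7 drops to a single bond and C9-O2 drops to a single bond. The reacting atoms form a ring of six atoms at the transition state, and the arrangement treated is the exo one.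

Geometry comes before energy. For the carbon-carbon contact the optimised saddle point has C6-C9 measuring 1.83 Å at the transition state, against C6-C9 measuring 1.57 Å at the product end of the path. The blind forecast of 2.05 Å for C6-C9 at the transition state was 0.22 Å too long. The carbon-oxygen contact appears in the same structure as C7-O2 measuring 2.12 Å, to be set beside C7-O2 measuring 1.46 Å at the product end of the path. On this second distance, the blind forecast of 2.45 Å for C7-O2 at the transition state was 0.33 Å too long.

How far each bond has come is a question of bond orders, and a convention is needed: by bond order is meant the Wiberg bond order in the IAO basis, by charge the IAO charge, at B3LYP-D3(BJ)/def2-SVP. In the calculation, the bond order of C7-O2 at the transition state, 0.26, is smaller than that of C6-C9, 0.61. Expressed as progress, C6-C9 stands at 65% of its change in bond order at the transition state, and C7-O2 stands at 30% of its change in bond order. The calculation also assigns a synchronicity of 0.63 at the transition state, and the path has a single stage. Charge moves between the molecules as well: partner A has given up 0.36 e of charge at the transition state.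

For the energy the convention is stated once: the level is ωB97X-D/def2-TZVP//B3LYP-D3(BJ)/def2-SVP in the gas phase and the energies are given in electronic energy, unless something else is named; a barrier is counted from the separated molecules. The climb to the saddle point comes out as a barrier of 21.4 kcal/mol in electronic energy above the separated molecules at ωB97X-D/def2-TZVP//B3LYP-D3(BJ)/def2-SVP in the gas phase. Regarding that height, the blind forecast of 25.0 kcal/mol for the barrier in electronic energy above the separated molecules at ωB97X-D/def2-TZVP//B3LYP-D3(BJ)/def2-SVP in the gas phase was 3.6 kcal/mol too high. The two sides of the equation are linked by a reaction energy in electronic energy between the separate, relaxed molecules of the two sides at ωB97X-D/def2-TZVP//B3LYP-D3(BJ)/def2-SVP in the gas phase that comes to 1.2 kcal/mol.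

What remains is the place of the saddle point along the path. Averaged over both new bonds, the two forming bonds have made 48% of their change in bond order on average at the transition state. As to position, the blind forecast that the transition state would be central holds: the transition state is central. This step's reaction energy is better taken from ωB97M-V/def2-TZVP, which on the same geometries gives -3.5 kcal/mol. In electronic energy the step is therefore downhill, not uphill.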